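A: The forecaster thought of one site on seeing the structures: the carbon that would carry the radical. The step as drawn is `[CH2:6]1[C@]2(N(C[C@H](O2)COc2ccc(Cl)cc2)C(=O)C1)C.C1(=O)[N:1](C(=O)c2c1cccc2)[O:2]>>C[C@@]12N(C(=O)C[CH:6]1)C[C@H](O2)COc1ccc(cc1)Cl.[N:1]1(C(=O)c2c(cccc2)C1=O)[OH:2]`

The reaction is a hydrogen atom transfer to the phthalimide N-oxyl radical.

B: What did the forecaster have to work with?

A: The forecaster had the drawings, the changing bonds, the method and the questions, but no number.

B: What would sit on that carbon?

A: The forecaster reasoned that C6 would bear neither a heteroatom nor the carbonyl group directly. It judged that the radical would be an ordinary secondary alkyl radical, and that the carbon-hydrogen bond would stay strong.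

B: Any polar effect?

A: The forecaster argued that two electronegative atoms on the neighbouring carbon would make H6 slightly less hydridic. That should give a mild polar mismatch with an electrophilic oxyl radical, and the mismatch should raise the barrier.

B: And the balance of the bonds?

A: The forecaster expected the new oxygen-hydrogen bond to be considerably weaker than the carbon-hydrogen bond broken, and that would make the step endothermic. The transition state should then be late, with H6 somewhat closer to O2 than to C6. The forecaster inferred its barrier from the endothermicity and the mismatch. The forecaster pictured both lengths as those of a late transfer to an oxyl oxygen.

B: Now the calculation. What are its terms?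

A: Barriers are counted from the complex of both partners, in gas-phase electronic energy. OrbMol v2 (a neural network potential) gave both geometries and energies. The potential imitates ωB97M-V/def2-TZVPD. Each electronic energy holds a correction from a small network trained on related steps at the potential's target DFT level.

B: How high is the step?

A: The computation gives an activation barrier of 31.9 kcal/mol. The blind guess of 19.0 kcal/mol for the barrier lies 12.9 kcal/mol under the calculated value. The barrier starts from one arrangement and conformer of the partners, and a lower one is not ruled out.

B: And the products?

A: Next comes an energy change of 18.0 kcal/mol from one end of the path to the other, the products lying together as one complex.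

B: What happens at the oxyl nitrogen?

A: The optimised structures show N1-O2 measuring 1.25 Å at the start of the path, N1-O2 at 1.33 Å at the saddle and N1-O2 at 1.36 Å at the product end.

B: Turn to the bond that breaks.

A: For this one the structures give C6-H6 measuring 1.09 Å at the start of the path and C6-H6 at 1.36 Å in the transition state. The forecast of 1.33 Å for C6-H6 is 0.03 Å shorter than the calculated value.

B: The bond that forms?

A: Here we have an H6-O2 length of 0.98 Å at the path's end and H6-O2 at 1.17 Å in the transition structure. The guess of 1.19 Å for H6-O2 is 0.02 Å longer than the calculated value. The electronic energies include no zero-point energy, and a hydrogen moves in this step. Not drawn is a hydrogen bond at the end, from the former H6 to a bridging oxygen (two bonds from C6).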